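Groups at the reacting atoms, straight off the drawing: `CS(=O)(=O)[C-:2]([N+:6](C)=[CH2:5])[C:1](C)=[O:8]>>CS(=O)(=O)[C:2]1=[C:1](C)[O:8][CH2:5][N:6]1C`. As drawn, from left to right, this step is a ring closure of an acyl azomethine ylide to a 4-oxazoline.

Left side: one open-chain molecule with opposite formal charges on neighbouring atoms. C2 carries the negative charge and three substituents: a methylsulfonyl group, the nitrogen N6 and the acetyl carbon C1. N6 carries the positive charge and a methyl group, and its double bond runs out to C5, a methylene end. C1 holds a methyl group and the carbonyl oxygen O8.

Right side: one neutral five-membered ring, running C2, C1, O8, C5, N6 and back to C2. The new bond is C5-O8, which joins the methylene end to the carbonyl oxygen. No pair of bonded atoms comes apart as drawn; what is gone on the product side is two double bonds. C1-O8 drops to a single bond, and N6-C5 drops to a single bond. C2-C1 rises to a double bond, the one double bond inside the ring. O8 now links C1 and C5, and C5 now sits between oxygen and nitrogen. Both formal charges are gone.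

One set of geometries, optimised at B3LYP-D3(BJ)/def2-SVP, serves both levels; reaction energies are differences between the reactant and the product, each at its lowest located minimum; all energies are electronic energies in the gas phase. From B3LYP/def2-SVP to B3LYP-D3(BJ)/def2-SVP this step's reaction energy goes from -13.4 kcal/mol to -12.3 kcal/mol, a shift of +1.1 kcal/mol. Among the 55 steps counted for this class, shifts run from +0.4 kcal/mol to +1.7 kcal/mol in eight cases of ten, with a median of +1.0 kcal/mol; this step is among those counted and lies inside that span. On a further step of the class, the reaction energy at B3LYP-D3(BJ)/def2-SVP is estimated as the one at B3LYP/def2-SVP plus 1.0 kcal/mol, with a margin of 0.7 kcal/mol (how far that span reaches from its median); the margin tells how well the one level can stand in for the other in this class, not how accurate either is; the margin, 0.7 kcal/mol, is more than half of the median's 1.0 kcal/mol: the rule tells which way the reaction energy shifts rather than by how much. On this step: -13.4 kcal/mol plus 1.0 kcal/mol gives -12.4 kcal/mol; the value computed at B3LYP-D3(BJ)/def2-SVP is -12.3 kcal/mol; the two values lie 0.1 kcal/mol apart, inside the margin; taken over unchanged, the value at B3LYP/def2-SVP would lie 1.1 kcal/mol from the one at B3LYP-D3(BJ)/def2-SVP.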